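`CC[C:6](C)=[N+:8]=[N-:4].CC(=O)OC[C:7]#[C:5]C>>CC[C@:6]1(C)[N:8]=[N:4][C:5](C)=[C:7]1COC(C)=O`

`CC[C:6](C)=[N+:8]=[N-:4].C[C:5]#[C:7]CC#N>>CC[C@@:6]1(C)[N:8]=[N:4][C:5](C)=[C:7]1CC#N`

The two reactions drawn here belong to one class: read from left to right, each is a 1,3-dipolar cycloaddition of a diazo compound to an alkyne.

The single change between the two structures is the group on C7: the acetoxymethyl member carries there a methylene linked through oxygen to an acetyl group, and the cyanomethyl member a methylene bearing a cyano group. The rest of the two drawings is common to them. The diazo compound is the same in both members: its carbon C6 carries an ethyl and a methyl group and is bonded to N8, with N4 at the terminal position. In each alkyne, C7 is triply bonded to C5, and C5 carries a methyl group. Two bonds form in both members, C6-C7 and N4-C5, and no bond is drawn as breaking. C6-N8 drops to a single bond, and the triple bond C7-C5 becomes a double bond. The changed group therefore sits directly on an atom that gains a bond, and C5 stands next to that atom. Each product is a five-membered ring of C6, N8, N4, C5 and C7, containing a nitrogen-nitrogen double bond and a carbon-carbon double bond between C5 and C7, with C6 as the ring carbon that bears the ethyl and methyl groups.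

Each structure is the one optimised at B3LYP-D3(BJ)/def2-SVP, whatever the level of its energy; which barrier is the lower is said only for gaps over 1.0 kcal/mol; for either member a barrier is the height above the separated molecules; all barriers here are electronic energies in the gas phase.

At B3LYP-D3(BJ)/def2-SVP the calculation gives 7.3 kcal/mol for the acetoxymethyl member and 10.1 kcal/mol for the cyanomethyl member; the acetoxymethyl member's is the lower by 2.8 kcal/mol.

At B3LYP-D3(BJ)/def2-TZVP, the acetoxymethyl member has a barrier of 10.5 kcal/mol and the cyanomethyl member one of 12.2 kcal/mol; the gap is 1.7 kcal/mol, and the lower barrier is the acetoxymethyl member's.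

With the change of level the acetoxymethyl member's barrier moves by +3.2 kcal/mol and the cyanomethyl member's by +2.1 kcal/mol; the gap, the cyanomethyl member's barrier less the acetoxymethyl member's, goes from +2.8 kcal/mol to +1.7 kcal/mol: a move of 1.1 kcal/mol.

Over 560 counted pairs, made of 484 reactions of this class, 2.5 kcal/mol is the median size of a barrier's move and 0.4 kcal/mol that of a gap's; eight of ten gaps move by 1.0 kcal/mol or less; of the 403 pairs whose gap is called at B3LYP-D3(BJ)/def2-SVP, the order at B3LYP-D3(BJ)/def2-TZVP is the same in 353, the reverse in 1 and too close to call in 49; this pair is one of those counted.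

With a further pair of the class in view, carry the gap over from B3LYP-D3(BJ)/def2-SVP to B3LYP-D3(BJ)/def2-TZVP unchanged and allow 1.0 kcal/mol, which covers eight cases of ten; a barrier by itself moves by 2.5 kcal/mol in the median, at least twice as far as a gap (0.4 kcal/mol); what is counted is what the change of level does to a pair's gap, not the error of either level.

For this pair the gap's move is 1.1 kcal/mol: beyond the 1.0 kcal/mol that covers eight cases of ten; the acetoxymethyl member has the lower barrier at B3LYP-D3(BJ)/def2-SVP and at B3LYP-D3(BJ)/def2-TZVP alike: the order holds.

How often such an estimate holds was counted on some computed cases of the class; for further cases it may hold less often.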